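Faced with `[CH:9]#[CH:2].COc1ccc([S:1][OH:4])cc1>>COc1ccc([S@:1]([CH:2]=[CH2:9])=[O:4])cc1`, the forecaster thought of S1 bonding to C2 while H4 passed from O4 to C9 in one event.

As drawn, from left to right, this step is a syn addition of a sulfenic acid to an alkyne over five centres, giving the vinyl sulfoxide. Partner A is `[CH:9]#[CH:2]`, which bears C2 and C9, and partner B is `COc1ccc([S:1][OH:4])cc1`, which bears S1, O4 and H4. In the drawing, C9-H4 and C2-S1 form and O4-H4 breaks. Sulfur carries the same ring with its para methoxy group on both sides of the arrow.

What barrier did the structures seem to promise? The forecaster reasoned that partner A carried no group to make C9 a good acceptor for H4. It expected a higher barrier on that account than an activated alkyne would show. The para methoxy group should make sulfur a better nucleophile toward C2, and it should do little for the hydrogen transfer. The forecaster concluded with a single figure for the barrier.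

And the transition state, as seen from the structures alone? The forecaster reasoned that a concerted and quite exothermic step should sit roughly midway. The forecaster pictured C2-S1 still long and O4-H4 stretched but unbroken. H4 should already lean toward C9. It guessed a length for each of these two bonds. The forecaster judged the position central because the bond to sulfur should be only partly formed.

What does the calculation say on the height of the climb? Unless something else is named, an energy here is an electronic energy at ωB97M-V/def2-TZVP on geometries from B3LYP-D3(BJ)/def2-SVP in the gas phase, and a barrier is counted from the separated molecules. What do the distorted partners cost, and what do they return?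

The 17.2 kcal/mol of electronic energy to distort partner A, the 17.0 kcal/mol of electronic energy to distort partner B and the electronic interaction energy of -26.9 kcal/mol between them add up to the barrier of 7.3 kcal/mol in electronic energy above the separated molecules at B3LYP-D3(BJ)/def2-SVP in the gas phase. The calculation then arrives at a barrier in electronic energy above the separated molecules at ωB97M-V/def2-TZVP//B3LYP-D3(BJ)/def2-SVP in the gas phase that comes to 12.8 kcal/mol. The blind forecast of 27.0 kcal/mol for the barrier in electronic energy above the separated molecules at ωB97M-V/def2-TZVP//B3LYP-D3(BJ)/def2-SVP in the gas phase came out 14.2 kcal/mol too high.

And the step as a whole? The calculation has a reaction energy in electronic energy between the separate, relaxed molecules of the two sides at ωB97M-V/def2-TZVP//B3LYP-D3(BJ)/def2-SVP in the gas phase that comes to -31.8 kcal/mol.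

Which frontier orbitals stand closer? The pair to look at first consists of the HOMO of partner B at -5.5 eV at B3LYP-D3(BJ)/def2-SVP and the LUMO of partner A at 1.0 eV at B3LYP-D3(BJ)/def2-SVP. The gap from the HOMO of partner A to the LUMO of partner B at B3LYP-D3(BJ)/def2-SVP, 7.3 eV, is larger than the gap from the HOMO of partner B to the LUMO of partner A at B3LYP-D3(BJ)/def2-SVP, 6.5 eV.

Where does sulfur stand at the top of the path? Set against a C2-S1 distance of 1.82 Å at the product end of the path, the calculation has a C2-S1 distance of 2.36 Å at the transition state. The forecast of 2.35 Å for C2-S1 came out 0.01 Å too short, which counts as a hit.

And the hydrogen, on its way between oxygen and carbon? Beside an O4-H4 distance of 0.98 Å at the reactant end of the path, the optimised structure has an O4-H4 distance of 1.15 Å at the transition state. The forecast of 1.25 Å for O4-H4 came out 0.10 Å too long, which counts as a hit. Toward C9 the same hydrogen shows a C9-H4 distance of 1.47 Å, with a C9-H4 distance of 1.10 Å at the product end of the path still to reach.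

How has the charge moved on these atoms? By bond order is meant the Wiberg bond order in the IAO basis, by charge the IAO charge, at B3LYP-D3(BJ)/def2-SVP. At S1 the calculation places a charge of 0.39 e on S1 at the reactant end of the path beside a charge of 0.65 e on S1 at the transition state. H4 shows a charge of 0.35 e on H4 at the reactant end of the path beside a charge of 0.26 e on H4 at the transition state. For C9 the pair is a charge of -0.20 e on C9 at the reactant end of the path and a charge of -0.33 e on C9 at the transition state.

How far has the bonding come, then? The forming bonds carry a C9-H4 bond order of 0.35 and a C2-S1 bond order of 0.39, and the breaking one keeps an O4-H4 bond order of 0.53. Between the alkyne carbons stands a C9-C2 bond order of 2.43. C9-H4 has covered 36% of the way to its product bond order, C2-S1 has covered 44% of the way to its product bond order, and O4-H4 has covered 37% of the way to its product bond order. O4-H4 and C9-H4 are about equally far along at the transition state. On average the three forming and breaking bonds stand at 39% of their change in bond order at the transition state. The blind forecast that the transition state would be central does not hold: this is an early transition state.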